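`C[C@:6]1([N+](=O)[O-])[CH:4]=[CH:3][CH2:7]1>>C/[C:6]([N+](=O)[O-])=[CH:4]\[CH:3]=[CH2:7]`

`CC(C)(C)O[C@:6]1(C)[CH:4]=[CH:3][CH2:7]1>>CC(C)(C)O/[C:6](C)=[CH:4]/[CH:3]=[CH2:7]`

The two reactions drawn here belong to one class: read from left to right, each is an electrocyclic ring opening of a cyclobutene.

Both reactions share one core. Each starting molecule has a ring of four carbons with one double bond, and one ring carbon bears a methyl group and one further group. The labels also carry over between the nitro member and the tert-butoxy member: C6 is the substituted ring carbon, C4 and C3 are the two alkene carbons, and C7 is the methylene carbon, bonded to C3 and to C6. In both, one bond breaks: C6-C7, the ring single bond opposite the alkene. No bond forms between atoms that were apart. C4-C3 drops to a single bond. C6-C4 rises to a double bond, and C3-C7 rises to a double bond.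

The one change is the second group on C6. In the nitro member it is a nitro group, attached through its nitrogen; in the tert-butoxy member it is a tert-butoxy group, attached through its oxygen. This group therefore stands directly on a reacting atom, the carbon that loses its bond to C7. Each product is an open-chain diene, with the chain C7, C3, C4, C6 ending in a methylene at C7 and with C6 still bearing its methyl group and the changed group.

One set of geometries, from the gas phase, serves both media; at 1.0 kcal/mol or less a gap counts as too close to call; for either member a barrier is the height above the reactant at its lowest located minimum; all barriers here are electronic energies from one level, B3LYP-D3(BJ)/def2-SVP.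

In the gas phase one finds a barrier of 35.2 kcal/mol for the nitro member and of 24.6 kcal/mol for the tert-butoxy member; the tert-butoxy member's is the lower by 10.6 kcal/mol.

In a conductor-like polarizable continuum model of toluene the barrier is 34.9 kcal/mol for the nitro member and 24.6 kcal/mol for the tert-butoxy member, a gap of 10.3 kcal/mol with the tert-butoxy member as the lower.

From the gas phase to the conductor-like model of toluene the nitro member's barrier moves by -0.3 kcal/mol and the tert-butoxy member's by 0.0 kcal/mol; with its sign, as the tert-butoxy member's barrier less the nitro member's, the gap reads -10.6 kcal/mol and then -10.3 kcal/mol: a move of 0.3 kcal/mol.

For the 177 pairs counted in this class, which 120 reactions make up, barriers move by 0.1 kcal/mol in the median, gaps by 0.1 kcal/mol, each taken without its sign; in eight of ten pairs the gap moves by 0.2 kcal/mol at most; among the 110 pairs with a called gap in the gas phase the order is the same in the conductor-like model of toluene for 108, the other way round for none and too close to call for 2; this pair is one of those counted.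

With a further pair of the class in view, the gap in the conductor-like model of toluene is estimated as the gap in the gas phase, plus or minus 0.2 kcal/mol in eight cases of ten; a single barrier moves no further here than a gap: 0.1 kcal/mol in the median against 0.1 kcal/mol; none of these numbers says how accurate the continuum model is.

Here the gap moves by 0.3 kcal/mol, which is beyond the allowance of 0.2 kcal/mol; the tert-butoxy member has the lower barrier in the gas phase and in the conductor-like model of toluene alike: the order holds.

How often such an estimate holds was counted on some computed cases of the class; for further cases it may hold less often.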